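`CS[C@@H]1C[C@:1]2(c3ccccc3)[N:7]=[CH:4][C@H:8]1[N:2]=[N:9]2`

Bonds C1-N9 and N2-C8 have to break in `CS[C@@H]1C[C@:1]2(c3ccccc3)[N:7]=[CH:4][C@H:8]1[N:2]=[N:9]2>>CS[C@@H]1C[C:1](c2ccccc2)=[N:7][CH:4]=[CH:8]1.[N:2]#[N:9]`, and no two atoms that start apart end up joined by a new bond. The step drawn here, read from left to right, is a retro-Diels-Alder loss of dinitrogen from the bicyclic adduct of an azine and an alkene. The reactant is a bicycle with C1 and C8 as its bridgeheads. Three bridges of two atoms each run between them: N7 and C4, joined by a double bond; N9 and N2, also joined by a double bond; and a saturated bridge of a methylene carbon and a sulfur-bearing carbon. Each pair of bridges makes a six-membered ring. C1 has no hydrogen: it bears a phenyl ring, the methylene carbon, N7 and N9. C8 bears one hydrogen, C4, N2 and the sulfur-bearing carbon, which carries a methylthio group and stands next to C8. C4 bears one hydrogen. N2 and N9 carry nothing beyond their bonds to each other and to the bridgeheads. The pair N2 and N9 leaves as dinitrogen, with N9-N2 now a triple bond. The other product is a single six-membered ring with N7 as its one nitrogen. In it, C1-N7 rises to a double bond, C4-N7 drops to a single bond and C8-C4 rises to a double bond. Both barriers are electronic energies in the gas phase, counted from the reactant at its lowest located minimum, on geometries from B3LYP-D3(BJ)/def2-SVP. Between B3LYP/def2-SVP and B3LYP-D3(BJ)/def2-SVP this step's barrier moves by +0.5 kcal/mol: from 4.8 kcal/mol to 5.3 kcal/mol. The 376 steps of its class computed alike show +0.3 kcal/mol in the median for that change, eight of ten between +0.1 kcal/mol and +0.6 kcal/mol: this step lies inside that span. The class's median move is small, +0.3 kcal/mol, so it is the allowance that counts; for a next step computed alike expect the barrier at B3LYP-D3(BJ)/def2-SVP within 0.3 kcal/mol of its barrier at B3LYP/def2-SVP plus the class's median: in the class itself that held for eight of ten or more of the steps. With nothing added this step's barrier at B3LYP/def2-SVP lies 0.5 kcal/mol from the one at B3LYP-D3(BJ)/def2-SVP; the class's median brings it to 5.1 kcal/mol, which is 0.2 kcal/mol off: within the allowance. This step is itself among the 376 steps counted.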